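How far does the barrier of this step depend on the kind of calculation, and what should I allow for on a next step of its kind?

Look first at which groups sit on the reacting atoms in the step as drawn, `CN([N:1]=[O:6])[O:5][C:3](N)=O>>CN([N+:1](=[O:6])[C:3](N)=O)[O-:5]`. What changes in this step is this: a carbon-nitrogen bond forms and a carbon-oxygen bond breaks; the class of this step holds steps that start from one molecule, taken from two public data sets and computed anew, that share one pattern of such changes with it. For the class it counts which bonds change and which of them share an atom, nothing else in the molecule; no member has more than 10 non-hydrogen atoms.

The reactant is one neutral molecule, with no formal charges as drawn. At its centre stands a nitrogen that carries three groups: a methyl group, the nitroso group, and the oxygen O5. The nitroso group is N1 with its double bond to O6, and N1 is bonded to the central nitrogen. O5 has two single bonds, one to the central nitrogen and one to C3. C3 is a carbonyl carbon, and beside O5 it bears an amino group and a doubly bonded oxygen. The central nitrogen is bonded to both N1 and O5, which places these two atoms one atom apart.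

In the product, C3-N1 is the new bond and C3-O5 is lost. N1 now bears C3, O6 and the central nitrogen, with a formal positive charge. O5 now bears the central nitrogen alone, with a formal negative charge.

Gas phase, electronic energies, barriers from the minimum at the reactant end of the path; the geometries come from B3LYP-D3(BJ)/def2-SVP. Between M06-2X/def2-TZVP and ωB97M-V/def2-TZVP this step's barrier moves by -2.2 kcal/mol: from 43.6 kcal/mol to 41.4 kcal/mol. Its class, 120 steps computed alike, has a median of -2.3 kcal/mol for that change, with eight of ten from -3.1 kcal/mol to -0.2 kcal/mol: this step lies inside that span. Take the barrier at M06-2X/def2-TZVP of a next step computed alike and add the median of its class; the barrier at ωB97M-V/def2-TZVP should lie within 2.1 kcal/mol of that: it held in eight of ten or more of these steps. With nothing added this step's barrier at M06-2X/def2-TZVP lies 2.2 kcal/mol from the one at ωB97M-V/def2-TZVP; the class's median brings it to 41.3 kcal/mol, which is 0.1 kcal/mol off: within the allowance. This step is one of the 120 steps counted.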